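What does the drawing of the reactant, `C[C@@H]1[C@@H](S(C)(=O)=O)[C@@:7]2(C)[N:8]=[N:5][C@@H:6]1[N:3]=[N:1]2`, commit us to? C7 carries a methyl group and is bonded to the ring carbon that bears the methylsulfonyl group. C6 carries a hydrogen and is bonded to the ring carbon that bears the other methyl group. Three bridges join C7 and C6: the pair N1 and N3, the pair N8 and N5, and those two ring carbons. The products are `C[C@@H]1[C@@H](S(C)(=O)=O)[C:7](C)=[N:8][N:5]=[CH:6]1` and `[N:3]#[N:1]`, and the product ring has six atoms. Reading one drawing against the other, C7-N1 and N3-C6 must break, and N1 and N3 leave as molecular nitrogen. C7-N8 rises to a double bond, C6-N5 rises to a double bond, N1-N3 rises to a triple bond, and N5-N8 drops to a single bond.

That much is certain. The drawings leave four questions open: how many stages the path has, which bond moves sooner, where the transition state lies and what its height is.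

What would one expect from the structures alone? The forecaster reasoned that the step would run in a single concerted stage. It reasoned that no radical or charged intermediate would need to survive, because the unit of N8 and N5 would capture at once the electron density developing at C7 and C6. Molecular nitrogen should also be an exceptionally good fragment to lose. The forecaster expected C7-N1 to lengthen earlier, with N3-C6 following in the same stage. The forecaster reasoned that the methyl group on C7 would stabilise any positive or radical character there and that the hydrogen on C6 would offer no such help. A strongly exothermic loss of nitrogen should pull the transition state toward the reactant side. Stretching of C7-N1 would still be needed, so the forecaster judged the transition state central. The forecaster judged the barrier from related extrusions of nitrogen.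

Before any of this can be tested, the terms have to be fixed. The level is B3LYP-D3(BJ)/def2-SVP in the gas phase and the energies are given in electronic energy, unless something else is named; a barrier is counted from the minimum at the reactant end of the path. The bond orders are of Wiberg's kind, in the IAO basis.

How many stages does the path have? The blind forecast that the path would run in one stage holds: the path runs in one stage.

The bonds to watch on the way up are the pair that must break, C7-N1 and N3-C6. At 24% of the stretch of the path in which the bonds change the electronic energy at B3LYP-D3(BJ)/def2-SVP in the gas phase is 7.9 kcal/mol above the minimum at the reactant end of the path, with C7-N1 at 1.82 Å (bond order 0.58), N3-C6 at 1.72 Å (0.67).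

Where, then, is the summit of the path? The transition state lies at 29% of the stretch of the path in which the bonds change. Next comes its position judged another way. The blind forecast that the transition state would be central holds: judged by how far the bond changes have come, the transition state is central.

How high is that summit? The calculation places it at a barrier of 8.2 kcal/mol in electronic energy above the minimum at the reactant end of the path at B3LYP-D3(BJ)/def2-SVP in the gas phase. Alongside this comes a barrier of 11.5 kcal/mol in electronic energy above the minimum at the reactant end of the path at ωB97M-V/def2-TZVP//B3LYP-D3(BJ)/def2-SVP in the gas phase. The height still has to be set against the estimate made from the drawing alone. The blind forecast of 31.0 kcal/mol for the barrier in electronic energy above the minimum at the reactant end of the path at B3LYP-D3(BJ)/def2-SVP in the gas phase came out 22.8 kcal/mol too high.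

Can the sequence of the two breaking bonds be read from the path? One mark to check is where each bond is at the midpoint of its change. C7-N1 reaches half of its change at 32% of the stretch of the path in which the bonds change. N3-C6 reaches half of its change at 36% of that stretch. The blind forecast that C7-N1 would change before N3-C6 along the path has the numbers leaning in its favour: they put C7-N1 ahead, though not by enough on every measure for a firm call.

What is left of the two bonds on the far side of the transition state, on the way to the products? At 73% of the stretch of the path in which the bonds change the electronic energy at B3LYP-D3(BJ)/def2-SVP in the gas phase is 11.4 kcal/mol below the minimum at the reactant end of the path, with C7-N1 at 2.26 Å (bond order 0.11), N3-C6 at 2.24 Å (0.12).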